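`C[Si:5](C)(C)[C@@H:3]1[CH:7]=[CH:4][CH:9]=[C:2]1c1ncco1`

Look at what sits on the five-membered carbon ring of the reactant. Silicon Si5, with its three methyl groups, is attached to C3, and C3 also holds one hydrogen. The neighbouring ring atom C2 holds an oxazole ring, attached through the oxazole carbon that lies between nitrogen and oxygen. Here is the whole step as drawn: `C[Si:5](C)(C)[C@@H:3]1[CH:7]=[CH:4][CH:9]=[C:2]1c1ncco1>>C[Si:5](C)(C)[C@H:7]1[CH:3]=[C:2](c2ncco2)[CH:9]=[CH:4]1`. The step drawn here, read from left to right, is a [1,5]-sigmatropic shift of a silyl group around a cyclopentadiene ring.

Which atoms take part? In the reactant, the ring runs C3, C7, C4, C9, C2 and back to C3. Two double bonds lie in it, C7-C4 and C9-C2, and the single bond C4-C9 joins them. C3 is the one ring carbon outside those double bonds. C7, the other neighbour of C3, holds one hydrogen and no other substituent, and the same goes for C4 and C9. C2 holds no hydrogen.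

Where does the silyl group go? Si5-C3 breaks and Si5-C7 forms, so silicon passes from C3 to its ring neighbour C7. And the ring bonds? C3-C2 rises to a double bond and C4-C9 rises to a double bond, while C7-C4 drops to a single bond and C9-C2 drops to a single bond. The product, `C[Si:5](C)(C)[C@@H:7]1[CH:4]=[CH:9][C:2](c2ncco2)=[CH:3]1`, is again a cyclopentadiene. Its one ring carbon outside the double bonds is now C7, which bears silicon and one hydrogen, and the oxazole ring stands on C2, now a carbon of the new C3-C2 double bond.

Both barriers are electronic energies in the gas phase, counted from the reactant at its lowest located minimum, on geometries from B3LYP-D3(BJ)/def2-SVP. At M06-2X/def2-TZVP this step's barrier is 11.5 kcal/mol, at ωB97M-V/def2-TZVP 12.4 kcal/mol: a move by +0.9 kcal/mol. Over 212 steps of the class, computed alike, that change has a median of +1.0 kcal/mol; its middle eight tenths run from +0.7 kcal/mol to +1.1 kcal/mol: this step lies inside that span. The barrier at M06-2X/def2-TZVP with the class's median added came within 0.3 kcal/mol of the barrier at ωB97M-V/def2-TZVP in eight of ten or more of these steps: allow for as much on a next step of the class. On this step itself 11.5 kcal/mol with the median added gives 12.5 kcal/mol, 0.1 kcal/mol from the 12.4 kcal/mol at ωB97M-V/def2-TZVP: within that allowance.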